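The bonds to be made and broken all lie in the ring of the reactant, as the labelled reaction makes plain: `CO[C@@H:6]1[C:1](=O)[CH:4]=[C:2]1C(F)F>>CO/[CH:6]=[C:2](\C(F)F)[CH:4]=[C:1]=O`. One bond breaks, C1-C6, and no pair of atoms becomes bonded that was unbonded in the reactant. The other three changes are changes of order: C1-C4 rises to a double bond, C2-C6 rises to a double bond, and C4-C2 drops to a single bond.

The reactant `CO[C@@H:6]1[C:1](=O)[CH:4]=[C:2]1C(F)F` is a cyclobutenone, and every bond of its four-membered ring is on that list. The carbon-oxygen double bond stays as drawn. Take the atoms in turn. C1 is the carbonyl carbon, bonded to C4 and C6; in the product it is the ketene carbon, with double bonds to oxygen and to C4. C6 carries the methoxy group and a hydrogen and is the stereocentre of the reactant; in the product it carries the same two groups on a double bond to C2, and the stereocentre is gone. C2 keeps the difluoromethyl group throughout and exchanges its double bond to C4 for one to C6. C4 keeps its hydrogen and stays bonded to both C1 and C2, with the double bond now on the C1 side.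

The product `CO/[CH:6]=[C:2](/[CH:4]=[C:1]=O)C(F)F` is therefore an open chain of four carbons running C6, C2, C4, C1, with oxygen at the C1 end and the methoxy group at the C6 end: a vinylketene. As drawn, the methoxy group on C6 stands trans to C4 across the double bond to C2. Reactant and product are isomers: no atom enters or leaves. What does it cost to open this ring?

No structure was relaxed in a solvent: each number there rests on single points at the gas-phase geometries and is set against the gas phase; energies are electronic, at B3LYP-D3(BJ)/def2-SVP, the barrier counted from the minimum at the reactant end of the path; 0.5 kcal/mol or less counts as about the same. In the calculation the ring opening has a barrier of 20.0 kcal/mol in the gas phase. Acetonitrile raises the barrier by 1.1 kcal/mol in the conductor-like model and raises it by 1.6 kcal/mol in SMD. Toluene raises the barrier by 0.6 kcal/mol in the conductor-like model and raises it by 0.9 kcal/mol in SMD. In the conductor-like model the barrier comes out about the same in acetonitrile and in toluene: 0.5 kcal/mol apart. By charge is meant the IAO charge. The labelled atoms are the ring carbons of the reactant as drawn, C1 the carbonyl carbon, C2 the carbon with the difluoromethyl group, C4 the carbon with the lone vinylic hydrogen and C6 the carbon with the methoxy group; at them C1-C6 breaks, C1-C4 rises to a double bond, C2-C6 rises to a double bond and C4-C2 drops to a single bond. At the transition state the labelled atoms bear about as much charge, signs aside, as at the reactant end of the path. In every 100 steps computed alike whose labelled atoms bear about as much charge, signs aside, at the transition state, acetonitrile in the conductor-like model lowers the barrier in 48, raises it in 17 and leaves it about the same in 35: this step belongs to the 17 with the higher barrier; in SMD acetonitrile raises this step's barrier.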